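Question: for the step `C/N=[C:3]1\[CH:6]=[N:5][C:8]1(C)O>>CN=[C:3]=[CH:6]/[N:5]=[C:8](\C)O`, how high is the barrier, how long is the breaking bond at the saddle point, and where along the path does the transition state lie?

The forecaster thought at once of a ring opening inside one molecule. The reactant `C/N=[C:3]1\[CH:6]=[N:5][C:8]1(C)O` holds a ring of four atoms, C3, C6, N5 and C8. C8 carries a hydroxyl group and a methyl group, and C3 carries an exocyclic double bond to a nitrogen that bears a methyl group. C8-C3 breaks, and the ring becomes the open chain `CN=[C:3]=[CH:6]/[N:5]=[C:8](\C)O`. In the drawn structures C6-C3 rises to a double bond, C6-N5 drops to a single bond, and C8-N5 rises to a double bond.

The forecaster reasoned that opening the small ring would release energy. It also expected the open chain to be better delocalised than the ring. The forecaster thought that the lone pair of the hydroxyl oxygen would feed the new double bond at C8, and it reasoned that the methyl group on C8 would add some further help. The methyl group on the exocyclic nitrogen was thought to be a spectator. The forecaster pictured the breaking bond stretching while the ring twisted, and it expected this motion to carry a real cost. The forecaster judged that the polar groups and the ring nitrogen should bring the barrier toward the bottom of the range it assumed for openings of this kind. Since it expected the step to give off energy, the forecaster concluded that the transition state should look like the reactant, with the breaking bond stretched but not yet very long.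

Now the calculation, beginning with the geometry. The reacting atoms form a ring of four atoms at the saddle point, and the path runs in one stage. For the breaking bond the calculation gives C8-C3 measuring 1.55 Å at the reactant end of the path and then C8-C3 measuring 2.13 Å at the transition state. On this length, the forecast of 2.12 Å for C8-C3 came out 0.01 Å too short, which counts as a hit.

The next question is the height of the climb, and it needs a convention: barriers are counted from the minimum at the reactant end of the path; unless something else is named they are given in electronic energy, in the gas phase, at ωB97M-V/def2-TZVP//B3LYP-D3(BJ)/def2-SVP. The calculation gives a 34.1 kcal/mol barrier in electronic energy above the minimum at the reactant end of the path at ωB97M-V/def2-TZVP//B3LYP-D3(BJ)/def2-SVP in the gas phase. On the barrier, the blind forecast of 29.0 kcal/mol for the barrier in electronic energy above the minimum at the reactant end of the path at ωB97M-V/def2-TZVP//B3LYP-D3(BJ)/def2-SVP in the gas phase came out 5.1 kcal/mol too low. Between the two ends the calculation gives a reaction energy of -1.9 kcal/mol in electronic energy between the minima at the two ends of the path at ωB97M-V/def2-TZVP//B3LYP-D3(BJ)/def2-SVP in the gas phase.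

The remaining question is how far the bonds have come at the saddle point. For what comes next, charges are IAO charges and bond orders are Wiberg bond orders in the IAO basis, at B3LYP-D3(BJ)/def2-SVP. The calculation gives C8-C3 with a bond order of 0.39 at the transition state, and C8-C3 stands at 61% of its change in bond order. Around the rest of the ring it gives C6-C3 with a bond order of 1.31, C6-N5 with a bond order of 1.52 and C8-N5 with a bond order of 1.27. On the position of the transition state, the blind forecast that the transition state would be early does not hold: the transition state is late.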